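Let us start with what is drawn. The reactant is `CC(=O)N(N)[CH:3](N)[OH:6]`. C3 is the carbon in the middle of things: it carries H3, an amino group, the hydroxyl oxygen O6 with its hydrogen H6, and a nitrogen that also bears an amino group and an acetyl group. On the product side we have `CC(=O)N(N)[C:3](N)=[O:6]` and `[H][H]`. C3-H3 breaks, O6-H6 breaks, H6-H3 forms, and C3-O6 rises to a double bond. At the transition state the reacting atoms C3, H3, H6 and O6 form a ring of four atoms.

What would one say from the drawing alone? The forecaster reasoned that a ring this small is a costly way to bring two hydrogens into contact. It pictured H3 leaving as a hydride-like partner and H6 as a proton-like one. The two nitrogens on C3 were expected to help by feeding lone-pair density to the carbon as positive character develops there, and the acetyl-bearing nitrogen was thought to help less. Even so, the forecaster expected the barrier to stay in the range it thought usual for a four-centre loss of dihydrogen. On timing, the forecaster argued that the electrons of the bond from carbon to hydrogen are the source of the hydride character, so that bond should stretch at the outset and the bond joining the two hydrogens should close at the end. The forecaster judged that the saddle point would look like the four-centre arrangement itself, and so it guessed a central position. It expected one barrier and one continuous motion over it.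

Now we walk along the path, and we need our conventions on the board. For the energies, what follows is electronic energy at B3LYP-D3(BJ)/def2-SVP in the gas phase wherever nothing else is named, with each barrier counted from the minimum at the reactant end of the path. For the bonds, by bond order is meant the Wiberg bond order in the IAO basis.

We begin near the reactant end and look at where the two hydrogens stand relative to each other and to their old partners: at 2% of the stretch of the path in which the bonds change the electronic energy at B3LYP-D3(BJ)/def2-SVP in the gas phase is 20.7 kcal/mol above the minimum at the reactant end of the path, with H6-H3 at 1.71 Å (bond order 0.01), C3-H3 at 1.34 Å (0.80), O6-H6 at 0.97 Å (0.83).

Next we move up toward the top and watch the same three distances, asking which of the old partners still has its hydrogen: at 51% of that stretch the energy is 55.3 kcal/mol, with H6-H3 at 1.33 Å (bond order 0.22), C3-H3 at 1.91 Å (0.27), O6-H6 at 1.06 Å (0.56).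

Where is the summit itself? The transition state comes at 55% of the stretch of the path in which the bonds change. On that placement, the blind forecast that the transition state would be central holds: judged by how far the bond changes have come, the transition state is central.

How high is it? The path's own summit stands as a barrier of 55.6 kcal/mol in electronic energy above the minimum at the reactant end of the path at B3LYP-D3(BJ)/def2-SVP in the gas phase. A single-point energy on the same geometries yields a barrier of 61.8 kcal/mol in electronic energy above the minimum at the reactant end of the path at ωB97M-V/def2-TZVP//B3LYP-D3(BJ)/def2-SVP in the gas phase. Against the height, the blind forecast of 75.0 kcal/mol for the barrier in electronic energy above the minimum at the reactant end of the path at B3LYP-D3(BJ)/def2-SVP in the gas phase came out 19.4 kcal/mol too high.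

Do the bonds change one by one? For the carbon side, C3-H3 reaches half of its change at 37% of the stretch of the path in which the bonds change. For the new bond, H6-H3 reaches half of its change at 65% of that stretch. The blind forecast that C3-H3 would change before H6-H3 along the path holds: along the path H6-H3 lags behind C3-H3.

What remains is the outline of the whole profile. The forecast that the path would run in one stage holds: the path has a single stage.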